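Student: How high is the barrier for `[H]/N=[C:4](\[C:7](=C)O)[NH2:9]>>N=[C:4]=[NH:9].C=[CH:7]O`, and what does its transition state look like?

Tutor: Seeing only these structures, the forecaster thought that an amidine carrying an enol substituent would simply fall apart on its own. Look at the drawing with me, slowly. H9 sits on N9, and N9 is bonded to C4. C7 is bonded to C4 as well, and it bears the hydroxyl group. On the way to the products, C4-C7 breaks, N9-H9 breaks, C7-H9 forms, and C4-N9 rises to a double bond. C4 ends with two double bonds to nitrogen.

Now let us follow the forecast. The forecaster reasoned that the hydrogen transfer would span only four atoms, with N9, C4, C7 and H9 in one ring at the transition state. It argued that the hydrogen would have to bridge two atoms poorly aligned for a straight transfer. The forecaster expected that the electrons would not reorganise in a cleanly pericyclic way. It concluded that both features would add to the barrier. Some help should come from the enol group. As C4-C7 lengthens, C7 should take on carbanion-like character, which the forecaster mistakenly thought the hydroxyl-bearing alkene could partly delocalise; in fact a vinyl anion's lone pair lies in the plane of the alkene, orthogonal to the π bond. The nitrogen lone pairs should support the cumulated double bonds developing at C4. The forecaster judged both products to lie above the amidine in energy. It reasoned that the step would therefore cost energy and that the transition state would lie late on the path. A late transition state should look like the products, with the carbon-carbon bond largely broken and the hydrogen well on its way to carbon. C4-C7 should be stretched well past an ordinary single bond, and N9-H9 should be substantially elongated. The forecaster concluded with one figure for the barrier and one for each of these two lengths.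

Let us turn to the calculation and take the questions one at a time. Energies come first, and one convention covers them: barriers are counted from the minimum at the reactant end of the path; unless something else is named they are given in electronic energy, in the gas phase, at ωB97M-V/def2-TZVP//B3LYP-D3(BJ)/def2-SVP. For the two ends of this step, the calculation arrives at a reaction energy in electronic energy between the minima at the two ends of the path at ωB97M-V/def2-TZVP//B3LYP-D3(BJ)/def2-SVP in the gas phase that comes to 22.0 kcal/mol. The climb you asked about is a barrier in electronic energy above the minimum at the reactant end of the path at ωB97M-V/def2-TZVP//B3LYP-D3(BJ)/def2-SVP in the gas phase that comes to 92.5 kcal/mol. The blind forecast of 66.0 kcal/mol for the barrier in electronic energy above the minimum at the reactant end of the path at ωB97M-V/def2-TZVP//B3LYP-D3(BJ)/def2-SVP in the gas phase came out 26.5 kcal/mol too low.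

What kind of point sits at the top of that climb? The optimised structure has a single imaginary frequency of 1686i cm-1. Which bonds move in that mode? Of the stretching of the three forming and breaking bonds in the imaginary mode, C7-H9 makes up 54%. Of the stretching of the three forming and breaking bonds in the imaginary mode, N9-H9 makes up 45%, and of the stretching of the three forming and breaking bonds in the imaginary mode, C4-C7 makes up 1%. Traced from end to end, the path runs in one stage.

Now the lengths, beginning with the bond that the hydrogen leaves. The optimised reactant has N9-H9 at 1.01 Å at the reactant end of the path, and the saddle point has N9-H9 at 1.43 Å at the transition state. For that distance, the forecast of 1.40 Å for N9-H9 came out 0.03 Å too short, which counts as a hit. The link between the two carbons comes next, with C4-C7 at 1.50 Å at the reactant end of the path and, at the saddle point, C4-C7 at 1.82 Å at the transition state. The forecast of 2.10 Å for C4-C7 came out 0.28 Å too long. The hydrogen's new partner completes the set, with C7-H9 at 1.31 Å and then C7-H9 at 1.09 Å at the product end of the path.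

To say how far each bond has come, we need one further convention: charges are IAO charges and bond orders are Wiberg bond orders in the IAO basis, at B3LYP-D3(BJ)/def2-SVP. The saddle point holds N9-H9 with a bond order of 0.31 at the transition state, C4-C7 with a bond order of 0.51 and C7-H9 with a bond order of 0.44. The bond order of N9-H9 at the transition state, 0.31, is smaller than that of C4-C7, 0.51. The fourth changing bond shows C4-N9 with a bond order of 1.48 at the transition state.

Set each bond against its own two ends. N9-H9 has made 66% of its change in bond order. For the other two, C4-C7 has made 48% of its change in bond order, and C7-H9 has made 47% of its change in bond order. C4-C7 and C7-H9 are about equally far along at the transition state. The calculation adds a synchronicity of 0.88 at the transition state. On average the three forming and breaking bonds stand at 54% of their change in bond order at the transition state. That brings us back to the look of the transition state you asked about: the blind forecast that the transition state would be late does not hold: the transition state is central.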